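What changes between these two molecules, atom by atom, and what sits at the atoms involved?

Let us start with the groups at the reacting atoms in the reaction as drawn: `C/[C:2]([CH3:8])=[CH:3]/[CH:7]=[N:5]/c1ccco1>>C[C:2](=[CH2:8])/[CH:3]=[CH:7]\[NH:5]c1ccco1`. As drawn, from left to right, this step is a [1,5] sigmatropic shift of hydrogen from a methyl group, cis to the imine carbon and facing the lone pair of nitrogen, to the nitrogen of a 1-azadiene, giving a dienamine. On the left, in `CC(C)=C/C=N/c1ccco1`, C8 is a methyl carbon that carries H8 and two further hydrogens, and it stands on C2, which also bears a second methyl group and is double-bonded to C3. C3 and C7 each carry one hydrogen, and a single bond joins them. C7 is double-bonded to N5, and N5 has no hydrogen of its own; it holds a furan ring through the ring carbon next to the ring oxygen. On the right, in `[CH2:8]=[C:2](C)/[CH:3]=[CH:7]\[NH:5]c1ccco1`, N5 carries the former H8 beside the furan ring, and C8 is a methylene end with two hydrogens. Between the two sides, H8-C8 breaks, H8-N5 forms, and H8 passes from C8 to N5. Along the chain from C8 to N5, C8-C2 rises to a double bond, C2-C3 drops to a single bond, C3-C7 rises to a double bond and C7-N5 drops to a single bond.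

The energies are electronic, in the gas phase; both levels are run on one set of geometries, from B3LYP-D3(BJ)/def2-SVP; a reaction energy is the difference between the reactant and the product, each at its lowest located minimum. This step's reaction energy reads 7.5 kcal/mol at M06-2X/def2-TZVP and 7.6 kcal/mol at ωB97M-V/def2-TZVP: a shift of +0.1 kcal/mol. Within the class, over 71 counted steps, shifts run from +0.7 kcal/mol to +1.4 kcal/mol in eight cases of ten, with a median of +1.1 kcal/mol; this step is among those counted and lies under that span. With a further step of this class in hand, the estimate of the reaction energy at ωB97M-V/def2-TZVP is the value at M06-2X/def2-TZVP plus 1.1 kcal/mol; 0.4 kcal/mol is the margin, as far as that span reaches from the median; that margin is on the change of level alone. Worked on this step, 7.5 kcal/mol plus 1.1 kcal/mol makes 8.6 kcal/mol; at ωB97M-V/def2-TZVP the calculation gives 7.6 kcal/mol, a gap of 1.0 kcal/mol, outside the margin.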